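`c1c(F)cc2c(c1)c(Cl)c(C(=O)[N:8]([CH:2]1[CH2:1][CH2:4][NH:7][CH2:6][CH2:5]1)Cc1ccco1)s2`

Beside the moving ring sits N8, an amide nitrogen bonded to C2 that carries a benzothiophene carbonyl group and a furylmethyl group. The benzothiophene holds a chlorine and a fluorine, and N7, on the far side of the ring, carries H7. The molecule is drawn here: `c1c(F)cc2c(c1)c(Cl)c(C(=O)[N:8]([CH:2]1[CH2:1][CH2:4][NH:7][CH2:6][CH2:5]1)Cc1ccco1)s2`. The moving part is the six-membered ring C5-C6-N7-C4-C1-C2. No bond forms or breaks: this is a piperidine ring passing out of its chair. The chair is the one in which H7 on N7 is axial and N8 on C2 is equatorial. The origin of energies and structures is the neural network potential OrbMol v2.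

The forecaster began from the familiar cost of leaving a chair in a saturated six-membered amine, and took the near-eclipsed torsions of a half-chair-like transition state as the main part of the barrier. N7 was thought to ease the strain a little, as it carries only a single hydrogen and offers fewer eclipsing contacts on that side. H7 in the axial place was judged not quite the best orientation of the amine, which raised the start marginally and trimmed both energies. The tertiary amide nitrogen N8 was expected to stay pseudo-equatorial and add little, apart from a small penalty at the transition state from contacts with the hydrogens on C1 and C5, partly relieved by a turn of the amide plane. In the end form, C2 and N7 were pictured moving towards each other across the ring, with the substituent settling on a flank and H7 perhaps gaining a weak attraction to the carbonyl oxygen or the furan. The forecaster therefore gave the substituent little net influence on either energy.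

The ring begins as a chair and finishes as a twist-boat. The total pucker of the ring is 0.55 Å in the chair, 0.59 Å at the top and 0.80 Å in the twist-boat. At the top the angle sum at N7 comes to 349°; it is about 330° in the chair and about 335° in the twist-boat. Numbers mean gas-phase electronic energy, measured from the first minimum. The path from the chair makes a climb of 11.5 kcal/mol to the saddle point. A single initial conformer underlies the barrier. The guess for the barrier, 10.5 kcal/mol, ended up 1.0 kcal/mol too low. The potential imitates ωB97M-V in def2-TZVPD. The second minimum sits 5.1 kcal/mol above the first, and the twist-boat faces a return barrier of 6.4 kcal/mol. For the end minus the start the guess was 5.2 kcal/mol, 0.1 kcal/mol too high. The step stops before the other chair, which was not calculated.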